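What does this step do to the ketone, and how far apart are its two reaction energies?

Begin with the groups around the reacting atoms, as drawn in `C[C@H:8]1[CH:5]=[C:1](C2CC2)[CH2:4][C:7]1=[O:6]>>C/[CH:8]=[CH:5]/[C:1](C1CC1)=[CH2:4].[C-:7]#[O+:6]`.

The step drawn here, read from left to right, is a cheletropic loss of carbon monoxide from a cyclic ketone to a diene.

The reactant is a five-membered ring ketone with one carbon-carbon double bond in its ring. The carbonyl carbon C7, double-bonded to O6, has C8 on one side and C4 on the other. C8 carries a methyl group and a hydrogen and is a stereocentre as drawn, and C4 is a methylene carbon. The ring double bond joins C5, which carries a hydrogen, to C1, which carries a cyclopropyl group.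

Two molecules stand on the product side. One is carbon monoxide, made of C7 and O6, drawn with a triple bond, a formal negative charge on C7 and a formal positive charge on O6. The other is an open-chain diene.

C8-C7 and C4-C7 break. C8-C5 rises to a double bond, and C1-C4 rises to a double bond, with C4 as the methylene end of the diene. C5-C1 drops to a single bond. The stereocentre at C8 is gone, and the methyl group on C8 and the atom C1 are drawn trans across C8-C5.

The geometries, the harmonic frequencies and the energies all come from one level, B3LYP-D3(BJ)/def2-SVP in the gas phase; the two reaction energies told here are taken between the separate, relaxed molecules of the two sides, as the product side's energy less the reactant side's; the class is one in which one molecule becomes two.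

This step's reaction energy: 29.1 kcal/mol in electronic energy, 24.9 kcal/mol with zero-point energy; the correction is -4.2 kcal/mol.

Every vibration keeps some energy even at absolute zero, its zero-point energy; one molecule ends as two, so some vibrations have turned into free motion, and the product side holds less zero-point energy.

Class aside, over 8,144 computed steps in which one molecule becomes two, none larger than 24 non-hydrogen atoms, -3.8 kcal/mol is the median correction, and from -5.0 kcal/mol to -2.4 kcal/mol lie four in five; where no class is known, take 3.8 kcal/mol off the electronic reaction energy and keep a margin of 1.4 kcal/mol.

In this class by itself 454 steps are counted: a median correction of -4.1 kcal/mol, with four in five from -4.3 kcal/mol to -3.8 kcal/mol; this step lies inside that range.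

With the class known, take 4.1 kcal/mol off a further step's electronic reaction energy to get the one with zero-point energy, with a margin of 0.3 kcal/mol (how far that range reaches from its median); a margin here is on the correction alone, not on the reaction energy's own accuracy.

Worked on this step, the rule by the count of molecules gives 25.3 kcal/mol; computed: 24.9 kcal/mol; 0.4 kcal/mol apart, inside the count's margin of 1.4 kcal/mol.

The class's rule yields 29.1 kcal/mol less 4.1 kcal/mol, that is 25.0 kcal/mol, and leaves 0.1 kcal/mol to the computed 24.9 kcal/mol: inside the class's margin of 0.3 kcal/mol; of the two the class's rule lands nearer. With the geometries unchanged, a better level, ωB97M-V/def2-TZVP, gives this step an electronic reaction energy of +24.3 kcal/mol.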